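Look at what is drawn, and start with the atoms that react. Here is the ethoxycarbonyl member: `[CH:8]#[N+:6][NH-:5].CCOC(=O)C[C:4]#[CH:2]>>CCOC(=O)C[c:4]1[cH:8][n:6][nH:5][cH:2]1`. Take the three-atom partner `[CH:8]#[N+:6][NH-:5]`: C8 and N5 are its ends, with N6 in the middle. Now take the alkyne `CCOC(=O)C[C:4]#[CH:2]`. C2 is its terminal carbon and bears a hydrogen, while C4 bears a methylene, and that methylene carries the ethoxycarbonyl group. In the other member, `Fc1cccc(C[C:4]#[CH:2])c1`, the same methylene carries a 3-fluorophenyl group. Which bonds are new? C8-C4 forms, and N5-C2 forms. The product `CCOC(=O)C[c:4]1[cH:8][n:6][nH:5][cH:2]1` has a five-membered ring. So where has the change been made? You find it on the carbon next to C4, and the reacting atoms themselves bear neither group.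

What would you expect from that? The forecaster reasoned that neither group would be conjugated with the triple bond. It reasoned that each group would act only inductively through the saturated carbon. The forecaster expected the ester group to pull harder on the methylene than the aryl ring, and it judged that the ester alkyne would be a slightly better partner for the electron-rich dipole. The forecaster thought that the ester carbonyl would make a weak contact with the dipole and stabilise the starting complex, which would pull the other way. The forecaster concluded that these small effects would nearly cancel and that the two barriers would come out about the same.

Here the level is ωB97M-V/def2-TZVP//B3LYP-D3(BJ)/def2-SVP in the gas phase, energies are told in electronic energy and a barrier is measured from the complex of the two partners, save where something else is named. On the two barriers, the blind forecast that the two barriers would come out about the same does not hold: the barrier in electronic energy above the complex of the two partners at ωB97M-V/def2-TZVP//B3LYP-D3(BJ)/def2-SVP in the gas phase for the ethoxycarbonyl member, 15.3 kcal/mol, is higher than that for the 3-fluorophenyl member, 13.5 kcal/mol. Set side by side, the barrier in electronic energy above the complex of the two partners at ωB97M-V/def2-TZVP//B3LYP-D3(BJ)/def2-SVP in the gas phase of the 3-fluorophenyl member lies 1.8 kcal/mol below that of the ethoxycarbonyl member. As for the size of the gap, the blind forecast of 0.4 kcal/mol for the gap between the two barriers in electronic energy above the complex of the two partners at ωB97M-V/def2-TZVP//B3LYP-D3(BJ)/def2-SVP in the gas phase came out 1.4 kcal/mol too small.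

Now go to the transition states. The changed group hangs on the methylene at C4. The bond to ask about is C8-C4, and next comes N5-C2. The charges are IAO charges and the bond orders are of Wiberg's kind, in the IAO basis, at B3LYP-D3(BJ)/def2-SVP. The calculation finds that C8-C4 and N5-C2 are about equally far along at the transition state of the ethoxycarbonyl member, and C8-C4 and N5-C2 are about equally far along at the transition state of the 3-fluorophenyl member. And how do the two members compare, bond by bond and atom by atom? The two members are about the same in the share of its change in bond order that C8-C4 has made, the share of its change in bond order that N5-C2 has made, the charge on C8, the charge on N5, the charge on C4 and the charge on C2, all at the transition state. Where on the path does the saddle point sit? The transition state is early in both members.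

Where does the step end? The reaction energy in electronic energy between the minima at the two ends of the path at ωB97M-V/def2-TZVP//B3LYP-D3(BJ)/def2-SVP in the gas phase for the ethoxycarbonyl member, -104.5 kcal/mol, and that for the 3-fluorophenyl member, -105.3 kcal/mol, are about the same.

And what of the barriers at the level used for the geometries? The ethoxycarbonyl member has a 14.6 kcal/mol barrier in electronic energy above the complex of the two partners at B3LYP-D3(BJ)/def2-SVP in the gas phase for the ethoxycarbonyl member. The 3-fluorophenyl member has an 11.8 kcal/mol barrier in electronic energy above the complex of the two partners at B3LYP-D3(BJ)/def2-SVP in the gas phase for the 3-fluorophenyl member.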